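`CO[C-:7]([CH:8]=[CH2:1])[N+:2]#[C:6]C>>CO[C:7]1=[CH:8][CH2:1][C:6](C)=[N:2]1`

`C[C:6]#[N+:2][C-:7](Oc1ccccc1)[CH:8]=[CH2:1]>>C[C:6]1=[N:2][C:7](Oc2ccccc2)=[CH:8][CH2:1]1`

Taken from left to right as drawn, the one reaction is a 1,5-electrocyclisation of a C-vinyl nitrile ylide and so is the other.

One change separates the two structures: the methoxy member has a methyl group on the oxygen bonded to C7, and the phenoxy member has a phenyl ring on that oxygen. Left-hand side of both: an open chain, with C1 double-bonded to C8, C8 joined to C7, C7 joined to N2, and N2 triple-bonded to C6, which carries a methyl group. C7 bears the formal negative charge, N2 the formal positive one. Right-hand side of both: a neutral five-membered ring of C1, C8, C7, N2 and C6, with no formal charges. The one new bond is C6-C1, and it closes the ring. No bond is gone outright. C8-C1 drops to a single bond, C7-C8 rises to a double bond, and the triple bond of the left-hand side is a double bond on the right-hand side. The changed group sits on C7 on each side, so it stands on an atom whose bond to C8 changes. C1 and C6, the two ends of the new bond, each lie two bonds from C7.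

At neither level is a structure relaxed again: reactants and products stand as optimised at B3LYP-D3(BJ)/def2-SVP; the reaction energies compared are electronic ones, for the gas phase; lower means more negative or less positive, and a lower member is named only where the two differ by more than 1.0 kcal/mol; for both members the reaction energy is taken between the reactant and the product, each at its lowest located minimum, right-hand side less left-hand side.

Taken at B3LYP-D3(BJ)/def2-SVP, the reaction energy is -45.8 kcal/mol in the methoxy member's case and -43.7 kcal/mol in the phenoxy member's: the methoxy member is lower in reaction energy by 2.1 kcal/mol.

At B3LYP-D3(BJ)/def2-TZVP, -44.8 kcal/mol is computed as the reaction energy of the methoxy member, -42.4 kcal/mol as that of the phenoxy member; the methoxy member's reaction energy is the lower of the two, by 2.4 kcal/mol.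

The phenoxy member's reaction energy less the methoxy member's equals the energy of an exchange on paper, in which the phenoxy member's reaction runs forwards and the methoxy member's backwards.

Between B3LYP-D3(BJ)/def2-SVP and B3LYP-D3(BJ)/def2-TZVP the shifts in reaction energy are +1.0 kcal/mol for the methoxy member, +1.3 kcal/mol for the phenoxy member; the difference between the two changes by 0.3 kcal/mol, from +2.1 kcal/mol to +2.4 kcal/mol.

For 112 pairs from 98 reactions of the class, a reaction energy shifts by 1.3 kcal/mol in the median, a difference by 0.3 kcal/mol (sizes only); eight in ten differences change by 0.6 kcal/mol at most; for the 81 pairs that can be ranked at B3LYP-D3(BJ)/def2-SVP, the ranking at B3LYP-D3(BJ)/def2-TZVP is the same in 79, reversed in none and too close to call in 2; this pair is part of that count.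

If the pair is a new one of this class, the difference at B3LYP-D3(BJ)/def2-SVP is kept as the estimate at B3LYP-D3(BJ)/def2-TZVP, with 0.6 kcal/mol either way covering eight cases out of ten; the ranking is kept in 79 of 81 ranked pairs; single reaction energies are shifted at least twice as much, 1.3 kcal/mol against 0.3 kcal/mol in the median; the accuracy of either level is not what these counts test.

This pair: a change of 0.3 kcal/mol in the difference, within the 0.6 kcal/mol that covers eight pairs in ten; the methoxy member stays the lower member, at B3LYP-D3(BJ)/def2-SVP and at B3LYP-D3(BJ)/def2-TZVP.

How often such an estimate holds was counted on some computed cases of the class; for further cases it may hold less often.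

The reaction energies are better taken from ωB97M-V/def2-TZVP, which on the same geometries gives -54.4 kcal/mol for the methoxy member and -52.5 kcal/mol for the phenoxy member.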